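Let us put the step on the board and read it slowly: `[c:8]1c(c(ccc1OC[CH:1]=[CH2:5])O)S(=O)(c1cc(ccc1)S(=O)(=O)c1c(O)ccc(O)c1)=O>>O=S(=O)(c1[c:8]2c(ccc1O)OC[C@@H:1]2[CH2:5])c1cccc(c1)S(=O)(=O)c1cc(O)ccc1O`. We begin with the neighbours of the reacting atoms. C8 is the ring carbon that carries the unpaired electron in the reactant. On one side it has the ring carbon bearing a sulfonyl group, and on the other the ring carbon bearing the oxygen of the allyl ether. That ring also carries a hydroxyl group, and the sulfonyl group ties it to a central benzene ring with a second sulfonyl group. In the allyl group, C1 is the inner alkene carbon, joined to the methylene on oxygen, and C5 is the terminal methylene.

The step is an attack of an aryl radical on an allyl group that closes a five-membered ring.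

On the drawing, C1-C8 forms and C5-C1 turns into a single bond. In the product the unpaired electron is drawn on C5, and C1 is a new stereocentre.

So we have questions for the board. How close are C1 and C8 at the saddle point? What has happened there to the alkene bond? The calculation yields C1-C8 of length 2.36 Å at the transition state, alongside C5-C1 measuring 1.34 Å at the saddle point. For comparison, we write up C5-C1 measuring 1.32 Å at the reactant end. The closed ring has C1-C8 of length 1.52 Å in the path's last minimum, with C5-C1 of length 1.49 Å at the product end of the path.

Now we turn to the energies: barriers count from the starting minimum, in gas-phase electronic energy. The origin of the energies and geometries is OrbMol v2 (a neural network potential). How high is the climb? For this step we write down a barrier of 3.6 kcal/mol. And where does the step finish? The balance is a -32.3 kcal/mol reaction energy, from start to end of the path. The barrier comes from one starting conformer. The potential was built to copy ωB97M-V in def2-TZVPD.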